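Groups on and next to the reacting atoms, read straight off the drawing: `CS[C:5](=[S:4])[O:6][CH2:1][CH2:8]C1CC1>>CS[C:5]([SH:4])=[O:6].C1CC1[CH:8]=[CH2:1]`. The step drawn here, read from left to right, is a Chugaev elimination.

The left side is one molecule, `CS[C:5](=[S:4])[O:6][CH2:1][CH2:8]C1CC1`. C5 is its central carbon: it carries a methylthio group, a double bond to the sulfur S4 and a single bond to the oxygen O6. O6 is bonded to the methylene carbon C1, and C1 is joined to C8, a second methylene carbon, which bears the cyclopropyl group and the hydrogen H8 that reacts. The right side is two molecules. One is `CS[C:5](=[O:6])[SH:4]`, where C5 has a double bond to O6 and S4 carries the former H8 as a thiol group. The other is `[CH2:1]=[CH:8]C1CC1`, vinylcyclopropane, with C1 as the methylene end of the vinyl group and C8 as the carbon bearing the cyclopropyl group. New on the product side is H8-S4. Gone are H8-C8 and C1-O6, as H8 passes from C8 to S4. C8-C1 rises to a double bond, O6-C5 rises to a double bond, and C5-S4 drops to a single bond. At the transition state, H8, S4, C5, O6, C1 and C8 form a ring of six atoms.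

Reaction energies are differences between the separate, relaxed molecules of the two sides; all energies are electronic energies in the gas phase; both levels are run on one set of geometries, from B3LYP-D3(BJ)/def2-SVP. From B3LYP-D3(BJ)/def2-SVP to B3LYP-D3(BJ)/def2-TZVP this step's reaction energy goes from 13.0 kcal/mol to 7.8 kcal/mol; the shift is -5.2 kcal/mol. In this class, with 148 steps counted, the median shift is -5.9 kcal/mol and eight of ten fall between -7.3 kcal/mol and -5.0 kcal/mol; among those counted, this step lies inside that span. On a further step of the class, the estimate of the reaction energy at B3LYP-D3(BJ)/def2-TZVP is the value at B3LYP-D3(BJ)/def2-SVP less 5.9 kcal/mol, with a margin of 1.4 kcal/mol, as far as that span reaches from the median; the margin tells how well the one level can stand in for the other in this class, not how accurate either is. Applied to this step, the rule turns 13.0 kcal/mol into 7.1 kcal/mol (less 5.9 kcal/mol), where B3LYP-D3(BJ)/def2-TZVP gives 7.8 kcal/mol; the difference, 0.7 kcal/mol, is inside the margin.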